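Look at `C[n:5]1[n:3][n:8][c:6](-c2ccc([N+](=O)[O-])cc2)[n:2]1>>C[N-:5][N+:2]#[C:6]c1ccc([N+](=O)[O-])cc1.[N:3]#[N:8]` and ask which bonds have to be made and which have to be broken. Two have to break: C6-N8 and N5-N3. Does any new bond have to be made between atoms that start apart? None does, as you can check: every pair of atoms bonded in the products is already bonded in the reactant. The other two changes therefore sit at bonds that exist already. C6-N2 is drawn as a triple bond in the product, and N3-N8 is drawn as the triple bond of dinitrogen.

Now walk round the reactant with me, `C[n:5]1[n:3][n:8][c:6](-c2ccc([N+](=O)[O-])cc2)[n:2]1`. You are looking at a ring of five atoms, four nitrogens and one carbon. N5 carries the methyl group and is bonded to N3 and N2. N3 is bonded to N8, N8 is bonded to C6, and C6 is bonded to N2. C6 also carries the para-nitrophenyl group.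

What leaves? Two neighbouring ring atoms, N3 and N8, leave as `N#N`. And what stays behind? You are left with an open chain of N5, N2 and C6, with the methyl group still on N5 and the aryl group still on C6. That is `C[N-:5][N+:2]#[C:6]c1ccc([N+](=O)[O-])cc1`, a nitrile imine as drawn, with a formal negative charge on N5 and a formal positive charge on N2. The ring atoms of the reactant are drawn with no formal charges. The nitro group and the aryl ring stand unchanged on both sides of the arrow. So one molecule goes in and two come out.

How high is the barrier on the way from this ring to those two fragments? Energies are electronic, at B3LYP-D3(BJ)/def2-SVP; the barrier is counted from the minimum at the reactant end of the path; each number in a solvent rests on single points at the gas-phase geometries and is set against the gas phase; 0.5 kcal/mol or less counts as about the same. For this loss of dinitrogen, the calculation finds a barrier of 44.0 kcal/mol in the gas phase. In acetonitrile the conductor-like model raises the barrier by 3.0 kcal/mol and SMD raises it by 4.3 kcal/mol. In toluene the conductor-like model raises the barrier by 1.7 kcal/mol and SMD raises it by 2.7 kcal/mol. In the conductor-like model the barrier comes out 1.3 kcal/mol higher in acetonitrile than in toluene. Charges are IAO charges. The labelled atoms are, as drawn, the ring atoms N5, N3, N8, C6 and N2 of the reactant, and at them C6-N8 and N5-N3 break, and C6-N2 and N3-N8 are drawn as triple bonds in the products. The labelled atoms bear 0.53 e less charge, whatever its sign, at the transition state than at the reactant end of the path. Of every 100 steps computed alike whose labelled atoms bear over 0.10 e less charge, signs aside, at the transition state, acetonitrile in the conductor-like model lowers the barrier in 31, leaves it about the same in 36 and raises it in 33: this step is one of the 33 with the higher barrier; in SMD acetonitrile raises this step's barrier.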